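Look at the two molecules on the board. In `CC[CH:7]=[C:5]=O` the terminal carbon C7 carries an ethyl group and a hydrogen, and a double bond joins it to C5, the central ketene carbon. In `[O:4]=[C:9]=CC(F)(F)F` a double bond joins the central carbon C9 to O4, and the carbon next to C9 carries the trifluoromethyl group. What has to change? C7-C9 forms and C5-O4 forms. C7-C5 drops to a single bond, and C9-O4 drops to a single bond. The drawn product `CC[C@H]1C(=O)O/C1=C\C(F)(F)F` has a four-membered ring.

The step drawn here, read from left to right, is a [2+2] cycloaddition of two ketenes to a 4-alkylidene beta-lactone (the diketene type).

So how high is the barrier of this step, and which kind of energy do you quote when you answer? For this discussion, energies are given in electronic energy at ωB97M-V/def2-TZVP//B3LYP-D3(BJ)/def2-SVP in the gas phase, unless something else is named, and a barrier is counted from the separated molecules. Start from the bare electronic energy: the calculation finds a barrier of 13.6 kcal/mol in electronic energy above the separated molecules at ωB97M-V/def2-TZVP//B3LYP-D3(BJ)/def2-SVP in the gas phase.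

Now bring in the zero-point energy. Going from electronic energy to electronic energy with zero-point energy at B3LYP-D3(BJ)/def2-SVP in the gas phase raises the barrier, counted from the separated molecules, by 1.5 kcal/mol. The same saddle point now stands at a barrier of 15.1 kcal/mol in electronic energy with zero-point energy above the separated molecules at ωB97M-V/def2-TZVP//B3LYP-D3(BJ)/def2-SVP in the gas phase.

And enthalpy? Here you read a barrier of 14.5 kcal/mol in enthalpy above the separated molecules at ωB97M-V/def2-TZVP//B3LYP-D3(BJ)/def2-SVP in the gas phase. Going from electronic energy to enthalpy at B3LYP-D3(BJ)/def2-SVP in the gas phase moves the barrier, counted from the separated molecules, by 0.9 kcal/mol, which counts as about the same.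

What about free energy? The harmonic treatment yields a barrier of 27.7 kcal/mol in free energy (harmonic, 1 atm) above the separated molecules at ωB97M-V/def2-TZVP//B3LYP-D3(BJ)/def2-SVP in the gas phase. Going from electronic energy to free energy (harmonic, 1 atm) at B3LYP-D3(BJ)/def2-SVP in the gas phase raises the barrier, counted from the separated molecules, by 14.1 kcal/mol.

Does the treatment of the low modes matter? With the low modes after Grimme, you have a barrier of 28.4 kcal/mol in free energy (low modes after Grimme, 1 atm) above the separated molecules at ωB97M-V/def2-TZVP//B3LYP-D3(BJ)/def2-SVP in the gas phase. Going from electronic energy to free energy (low modes after Grimme, 1 atm) at B3LYP-D3(BJ)/def2-SVP in the gas phase raises the barrier, counted from the separated molecules, by 14.9 kcal/mol.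

One more choice remains. The standard state of a dissolved species is the fixed reference concentration at which its free energy is quoted. Switch to that reference, and the harmonic treatment yields a barrier of 25.8 kcal/mol in free energy (harmonic, 1 M) above the separated molecules at ωB97M-V/def2-TZVP//B3LYP-D3(BJ)/def2-SVP in the gas phase. Going from electronic energy to free energy (harmonic, 1 M) at B3LYP-D3(BJ)/def2-SVP in the gas phase raises the barrier, counted from the separated molecules, by 12.3 kcal/mol. With the Grimme treatment, you arrive at a barrier of 26.5 kcal/mol in free energy (low modes after Grimme, 1 M) above the separated molecules at ωB97M-V/def2-TZVP//B3LYP-D3(BJ)/def2-SVP in the gas phase. Going from electronic energy to free energy (low modes after Grimme, 1 M) at B3LYP-D3(BJ)/def2-SVP in the gas phase raises the barrier, counted from the separated molecules, by 13.0 kcal/mol.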